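Notes to self on the step `[CH:4]#[CH:7].C=[CH:5][O:6]O>>C=[CH:5]/[CH:7]=[CH:4]\[O:6]O`. On seeing the structures, the forecaster thought of an insertion in which the alkyne would slot in between the vinyl carbon and the oxygen of the hydroperoxide.

What the drawings show, read plainly. The reactants are `[CH:4]#[CH:7]` and `C=[CH:5][O:6]O`, and there is one product, `C=[CH:5]/[CH:7]=[CH:4]\[O:6]O`. In the hydroperoxide, C5 carries a terminal methylene group by a double bond and is singly bonded to O6, which carries the hydroxyl oxygen. Between the reactant and product pictures, C7-C5 forms, C4-O6 forms and C5-O6 breaks. The bond C7-C4 is drawn triple in the reactant and double in the product. The four reacting atoms C4, C7, C5 and O6 make up a ring of four atoms at the saddle point.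

Now the forecaster's reasoning, kept short. The forecaster reasoned that a four-centre exchange between one sigma bond and one pi bond would have no favourable orbital overlap at the transition state. It reasoned that the barrier should therefore be high, even though it expected the product side to be strongly stabilised. The forecaster argued that two new sigma bonds would replace one sigma bond and one alkyne pi bond, and that the product would also be a conjugated diene. On the geometry, the forecaster pictured the breaking bond as stretched beyond its normal length but not severed. It expected the forming carbon-oxygen bond to be of much the same extent, though a little longer than the breaking one. The forecaster judged that bond making and bond breaking would be roughly in balance. It thought that the driving force would pull the structure toward the reactants, while the unfavourable overlap would delay it, so it guessed a central transition state.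

Next, the geometry at the saddle point. The calculation gives C7-C5 at 1.70 Å and C4-O6 at 1.94 Å and C5-O6 at 1.61 Å at the transition state. On the two bonds to oxygen: C5-O6 at the transition state, 1.61 Å, is shorter than C4-O6, 1.94 Å.

To ask how much each bond has changed I need a bookkeeping convention: bond orders are Wiberg bond orders in the IAO basis and charges are IAO charges, at B3LYP-D3(BJ)/def2-SVP on the data set's geometries. With that in hand, the calculation gives a C7-C5 bond order of 0.69 at the transition state, a C4-O6 bond order of 0.40 and a C5-O6 bond order of 0.68. The alkyne bond shows a C7-C4 bond order of 2.20. As shares of the change between reactant and product: C7-C5 has made 62% of its change in bond order, and C4-O6 has made 37% of its change in bond order. For the breaking bond, C5-O6 has made 36% of its change in bond order. Comparing the carbon-carbon bond with the new bond to oxygen: at the transition state, C7-C5 is further along than C4-O6. For the two bonds to oxygen, at the transition state, C4-O6 and C5-O6 are about equally far along. Averaged, on average the three forming and breaking bonds stand at 45% of their change in bond order at the transition state, and the calculation gives a synchronicity of 0.81 at the transition state. The charges on the ring atoms are worth a line as well: the calculation puts 0.06 e on C5 at the transition state and -0.21 e on O6. On the alkyne carbons it puts -0.07 e on C4 and -0.16 e on C7.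

Now the energies, and the convention before any of them: what follows is electronic energy at B3LYP-D3/TZVP in the gas phase wherever nothing else is named, with each barrier counted from the separate reactants, each as the data set optimised it on its own. The RGD1 data set gives the energies, at B3LYP-D3/TZVP; ours, on the set's geometries, are the bond orders and charges, at B3LYP-D3(BJ)/def2-SVP; the set assigned the saddle point to this reaction with a trained classifier, and it reports no path followed from it at a DFT level. The calculation gives a barrier of 56.9 kcal/mol in electronic energy at B3LYP-D3/TZVP in the gas phase (above the separate reactants, each as the data set optimised it on its own). For the balance between the two sides it gives a reaction energy of -41.9 kcal/mol in electronic energy at B3LYP-D3/TZVP in the gas phase (between the molecules of the two sides, each as the data set optimised it on its own). For the back reaction it gives a 98.8 kcal/mol reverse barrier in electronic energy at B3LYP-D3/TZVP in the gas phase (above the product as the data set optimised it on its own).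

The verdicts, item by item. On the barrier: the blind forecast of 52.0 kcal/mol for the barrier in electronic energy at B3LYP-D3/TZVP in the gas phase (above the separate reactants, each as the data set optimised it on its own) came out 4.9 kcal/mol too low. On the forming bond to oxygen: the blind forecast of 1.95 Å for C4-O6 at the transition state came out 0.01 Å too long, which counts as a hit. On the breaking bond: the forecast of 1.90 Å for C5-O6 came out 0.29 Å too long. On the position of the transition state: the blind forecast that the transition state would be central holds: this is a central transition state.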